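The two reactions start from one frame. In `[CH2-:8]/[N+:9](C)=[CH:7]/[C:4](C)=O` the nitrogen N9 carries a methyl group and is also bonded to the methylene end C8 and to C7, and C7 bears an acetyl group. In `C=C/[CH:7]=[N+:9](/[CH2-:8])C` everything stays as it was, except that C7 bears a vinyl group. The partner in both reactions is `[CH:5]#[C:6]Br`, with bromine on C6 and hydrogen on C5.

For the acetyl member the reaction as drawn is `C/[N+:9]([CH2-:8])=[CH:7]\[C:4](C)=O.Br[C:6]#[CH:5]>>C[N:9]1[CH2:8][CH:5]=[C:6](Br)[C@@H:7]1[C:4](C)=O`. Two bonds form, C7-C6 and C8-C5, and a ring of five atoms closes through N9. The vinyl member makes the same two bonds: `C=C/[CH:7]=[N+:9](\C)[CH2-:8].Br[C:6]#[CH:5]>>C=C[C@@H:7]1[N:9](C)[CH2:8][CH:5]=[C:6]1Br`. The one change stands directly on C7, an atom that gains a bond.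

What should the group on C7 do to the barrier? The forecaster reasoned that the acetyl group would pull electron density out of this partner and lower its filled frontier orbital. It reasoned that the starting molecule would also be stabilised by delocalisation onto the carbonyl oxygen, and that this would be lost as C7 bends toward C6. Both effects were expected to raise the barrier. A vinyl group was expected to act as a mild donor and to raise that filled orbital. Its delocalisation should be weaker and less costly to disturb. The forecaster expected the vinyl member to have the lower barrier, and it guessed a figure for the gap.

The setting, unless another is named: electronic energy, ωB97M-V/def2-TZVP//B3LYP-D3(BJ)/def2-SVP, the gas phase, with a barrier measured from the separated molecules. On the order of the two members, the blind forecast that the vinyl member would have the lower barrier holds: the barrier in electronic energy above the separated molecules at ωB97M-V/def2-TZVP//B3LYP-D3(BJ)/def2-SVP in the gas phase for the acetyl member, 4.0 kcal/mol, is higher than that for the vinyl member, -1.1 kcal/mol. The blind forecast of 3.0 kcal/mol for the gap by which the vinyl member would lie below the other, both barriers taken in electronic energy above the separated molecules at ωB97M-V/def2-TZVP//B3LYP-D3(BJ)/def2-SVP in the gas phase, came out 2.1 kcal/mol too small.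

Across the one change on C7, the barrier in electronic energy above the separated molecules at ωB97M-V/def2-TZVP//B3LYP-D3(BJ)/def2-SVP in the gas phase of the vinyl member lies 5.1 kcal/mol below that of the acetyl member.

What happens at each transition state, bond by bond? By bond order is meant the Wiberg bond order in the IAO basis, by charge the IAO charge, at B3LYP-D3(BJ)/def2-SVP. The bond to ask about now is the one at the atom that carries the group, C7-C6. C7-C6 has made 17% of its change in bond order at the transition state of the acetyl member, and C7-C6 has made 12% of its change in bond order at the transition state of the vinyl member.

The other bond to form is C8-C5, at the methylene end. C8-C5 has made 21% of its change in bond order at the transition state of the acetyl member, and C8-C5 has made 16% of its change in bond order at the transition state of the vinyl member. At the transition state of the vinyl member, C8-C5 and C7-C6 are about equally far along. The transition state is early in both members.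

Where does the step end? In both members the product is a five-membered ring with bromine on C6 and the varied group on the neighbouring C7. In the calculation, the reaction energy in electronic energy between the separate, relaxed molecules of the two sides at ωB97M-V/def2-TZVP//B3LYP-D3(BJ)/def2-SVP in the gas phase for the vinyl member, -90.6 kcal/mol, is lower than that for the acetyl member, -81.7 kcal/mol.

Charges at the reacting atoms come next. The two members are about the same in the charge on C6 and the charge on C5, all at the transition state. That leaves C7 and C8. The charge on C7 at the transition state of the vinyl member, -0.13 e, is more positive than that at the transition state of the acetyl member, -0.19 e. The charge on C8 at the transition state of the vinyl member, -0.29 e, is more negative than that at the transition state of the acetyl member, -0.22 e.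

Does the charge on C8 go along with the barrier here?

In this pair the lower barrier in electronic energy above the separated molecules at ωB97M-V/def2-TZVP//B3LYP-D3(BJ)/def2-SVP in the gas phase goes with the more negative charge on C8 at the transition state.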